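Student: When somebody quotes "the barrier" of this rearrangement, which number do they mean?

Tutor: Begin with the bonds. In `CO[C:4](=[CH2:2])[O:5][CH2:9][C:6](C(F)F)=[CH2:7]` the bond C2-C7 forms and the bond O5-C9 breaks. Around them the double bonds move along. C4-O5 rises to a double bond and C9-C6 rises to a double bond. C2-C4 drops to a single bond and C6-C7 drops to a single bond. The result is `CO[C:4]([CH2:2][CH2:7][C:6](C(F)F)=[CH2:9])=[O:5]`, an ester whose chain now runs through C2 and C7. The difluoromethyl group stays on C6 throughout. At the transition state the reacting atoms form a ring of six atoms, in a boat shape.

That is one saddle point. How high does it lie, and does the answer depend on the kind of energy and on the place from which the climb is counted? A convention is needed before any value is quoted: energies are given in electronic energy at ωB97M-V/def2-TZVP//B3LYP-D3(BJ)/def2-SVP in the gas phase, unless something else is named, and a barrier is counted from the reactant at its lowest located minimum.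

With that fixed, the calculation gives a barrier of 26.6 kcal/mol in electronic energy above the reactant at its lowest located minimum at ωB97M-V/def2-TZVP//B3LYP-D3(BJ)/def2-SVP in the gas phase.

Now walk through the kinds of energy. What does the zero-point energy do? Here going from electronic energy to electronic energy with zero-point energy at B3LYP-D3(BJ)/def2-SVP in the gas phase lowers the barrier, counted from the reactant at its lowest located minimum, by 1.5 kcal/mol. The next stop is the enthalpy, where going from electronic energy to enthalpy at B3LYP-D3(BJ)/def2-SVP in the gas phase lowers the barrier, counted from the reactant at its lowest located minimum, by 1.7 kcal/mol.

Then comes the free energy. The free energy of activation is the difference in free energy between the transition state and the chosen starting point, and it is the quantity that enters the rate expression of transition-state theory. For this step going from electronic energy to free energy (harmonic, 1 atm) at B3LYP-D3(BJ)/def2-SVP in the gas phase moves the barrier, counted from the reactant at its lowest located minimum, by 0.7 kcal/mol, which counts as about the same. How are the soft vibrations handled? With the other treatment, going from electronic energy to free energy (low modes after Grimme, 1 atm) at B3LYP-D3(BJ)/def2-SVP in the gas phase lowers the barrier, counted from the reactant at its lowest located minimum, by 1.2 kcal/mol, and the climb comes out as a barrier of 25.4 kcal/mol in free energy (low modes after Grimme, 1 atm) above the reactant at its lowest located minimum at ωB97M-V/def2-TZVP//B3LYP-D3(BJ)/def2-SVP in the gas phase.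

There remains the starting point of the count. The reactant is one molecule, yet its lowest minimum and the minimum where the path from the saddle point ends are separate places. What does the second of these places give? The computed value is a barrier of 25.6 kcal/mol in electronic energy above the minimum at the reactant end of the path at ωB97M-V/def2-TZVP//B3LYP-D3(BJ)/def2-SVP in the gas phase.

Finally the standard state. Does it matter here whether the free energy refers to a pressure or to a concentration? Quoted for the concentration, the saddle point stands at a barrier of 25.9 kcal/mol in free energy (harmonic, 1 M) above the reactant at its lowest located minimum at ωB97M-V/def2-TZVP//B3LYP-D3(BJ)/def2-SVP in the gas phase.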